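`Fc1ccccc1[C:4]#[N+:3][S-:8].C/[CH:6]=[CH:1]\C=O`

C4-C1, S8-C6, C4-N3 and C1-C6 are the bonds to track in `Fc1ccccc1[C:4]#[N+:3][S-:8].C/[CH:6]=[CH:1]\C=O>>C[C@@H:6]1[S:8][N:3]=[C:4](c2ccccc2F)[C@@H:1]1C=O`. The step drawn here, read from left to right, is a 1,3-dipolar cycloaddition of a nitrile sulfide to an alkene.

Left partner first: `Fc1ccccc1[C:4]#[N+:3][S-:8]` is a chain of three atoms, C4, N3 and S8, with a triple bond between C4 and N3 and a single bond from N3 to S8. As drawn, N3 carries a formal plus charge and S8 a formal minus charge, and the molecule as a whole is neutral. C4 carries an aryl group, a benzene ring with fluorine on the ring carbon next to the point of attachment, so an ortho-fluorophenyl group. That ring keeps all its bonds from left to right.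

The right partner, `C/[CH:6]=[CH:1]\C=O`, is a four-carbon aldehyde with its double bond between C1 and C6. C1 carries one hydrogen and the formyl group. C6 carries one hydrogen and the methyl group. The methyl and formyl groups stand cis across that double bond as drawn. The carbonyl of the formyl group is the same on both sides of the arrow.

Now the pairing. C4-C1 forms, which ties the aryl-bearing carbon of the nitrile sulfide to the formyl-bearing alkene carbon. S8-C6 forms, which ties the sulfur end to the methyl-bearing alkene carbon. C4-N3 drops to a double bond, and C1-C6 drops to a single bond.

New in the product is a five-membered ring of one sulfur, one nitrogen and three carbons, and the formal charges are gone. In that ring C4 bears the aryl group, C1 the formyl group and one hydrogen, C6 the methyl group and one hydrogen, and C1 and C6 are now stereocentres.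

Counted from the separated molecules; in this class two molecules meet at the saddle point; all at B3LYP-D3(BJ)/def2-SVP, geometries and harmonic frequencies too, as ideal gases at 298.15 K and 1 atm each. The Gibbs free energy of activation is the electronic barrier plus the changes in zero-point energy and thermal enthalpy, plus the entropy term, which is minus the temperature times the change in entropy. The barrier goes from 2.7 kcal/mol in electronic energy to 16.6 kcal/mol in free energy: by +13.9 kcal/mol. Two molecules become one unit at the saddle point, so free motion turns into vibration: the entropy term alone comes to +13.3 kcal/mol. Four in five of 491 counted reactions of the class show a correction from +12.2 kcal/mol to +14.8 kcal/mol, median +13.3 kcal/mol; here it lies inside that range. Adding 13.3 kcal/mol to the electronic barrier of each of these reactions gave the one in free energy to within 1.5 kcal/mol in at least four cases in five: the margin to keep. For this reaction the sum is 16.0 kcal/mol, the computed barrier 16.6 kcal/mol: a gap of 0.6 kcal/mol, inside the margin.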